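`N#C/[CH:3]=[CH:1]/[CH:5]=[CH2:2].COC(=O)[C:6]#[C:8]C`

Notes to self on what "the barrier" of one saddle point can mean. The cyano group sits on C3, one end of the diene chain, and C2 at the other end is a methylene end. On the alkyne, C6 carries the ester group and C8 carries a methyl group. The step as drawn: `N#C/[CH:3]=[CH:1]/[CH:5]=[CH2:2].COC(=O)[C:6]#[C:8]C>>COC(=O)[C:6]1=[C:8](C)[C@H:3](C#N)[CH:1]=[CH:5][CH2:2]1`. Two bonds form: C2-C6 joins the methylene end to the ester-bearing carbon, and C3-C8 joins the cyano-bearing carbon to the methyl-bearing carbon. The product holds a ring of six carbons. C1-C5 rises to a double bond, C2-C5 and C1-C3 each drop to a single bond, and C6-C8 drops to a double bond. The step drawn here, read from left to right, is a Diels-Alder reaction with an alkyne as the dienophile. Turning an acyl group about its bond to the alkyne carbon can give more than one saddle point, and only one of them is given here, so its barrier is not shown to be the lowest; in a check of twelve reactions of ester and ketone alkynes (b3lyp-d3bj with def2-svp, three starts each, one group turned) two or three were found, the next about as high as the lowest on ten.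

How high is this saddle point? How many different numbers can fairly be called its barrier? What happens to the number when the kind of energy changes, and what happens when the level changes on the same structures?

The convention comes next: unless something else is named, an energy here is an electronic energy at ωB97M-V/def2-TZVP on geometries from B3LYP-D3(BJ)/def2-SVP in the gas phase and a barrier is counted from the separated molecules. The starting value is a 20.9 kcal/mol barrier in electronic energy above the separated molecules at ωB97M-V/def2-TZVP//B3LYP-D3(BJ)/def2-SVP in the gas phase. Next on the ladder comes a 22.2 kcal/mol barrier in electronic energy with zero-point energy above the separated molecules at ωB97M-V/def2-TZVP//B3LYP-D3(BJ)/def2-SVP in the gas phase, and the barrier, counted from the separated molecules, rises by 1.3 kcal/mol when electronic energy with zero-point energy takes the place of electronic energy at B3LYP-D3(BJ)/def2-SVP in the gas phase. Then there is a 21.5 kcal/mol barrier in enthalpy above the separated molecules at ωB97M-V/def2-TZVP//B3LYP-D3(BJ)/def2-SVP in the gas phase, and the barrier, counted from the separated molecules, moves by 0.6 kcal/mol when enthalpy takes the place of electronic energy at B3LYP-D3(BJ)/def2-SVP in the gas phase: the two values count as about the same. Free energy opens with a 35.7 kcal/mol barrier in free energy (harmonic, 1 atm) above the separated molecules at ωB97M-V/def2-TZVP//B3LYP-D3(BJ)/def2-SVP in the gas phase, and the barrier, counted from the separated molecules, rises by 14.8 kcal/mol when free energy (harmonic, 1 atm) takes the place of electronic energy at B3LYP-D3(BJ)/def2-SVP in the gas phase. The low-mode treatment brings in a 36.2 kcal/mol barrier in free energy (low modes after Grimme, 1 atm) above the separated molecules at ωB97M-V/def2-TZVP//B3LYP-D3(BJ)/def2-SVP in the gas phase, and the barrier, counted from the separated molecules, rises by 15.3 kcal/mol when free energy (low modes after Grimme, 1 atm) takes the place of electronic energy at B3LYP-D3(BJ)/def2-SVP in the gas phase.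

The standard state is the fixed concentration of dissolved species, or the fixed pressure of a gas, to which a free energy is referred. Changing it, the harmonic treatment gives a 33.8 kcal/mol barrier in free energy (harmonic, 1 M) above the separated molecules at ωB97M-V/def2-TZVP//B3LYP-D3(BJ)/def2-SVP in the gas phase, and the barrier, counted from the separated molecules, rises by 12.9 kcal/mol when free energy (harmonic, 1 M) takes the place of electronic energy at B3LYP-D3(BJ)/def2-SVP in the gas phase. With the low modes treated again, the entry is a 34.3 kcal/mol barrier in free energy (low modes after Grimme, 1 M) above the separated molecules at ωB97M-V/def2-TZVP//B3LYP-D3(BJ)/def2-SVP in the gas phase, and the barrier, counted from the separated molecules, rises by 13.4 kcal/mol when free energy (low modes after Grimme, 1 M) takes the place of electronic energy at B3LYP-D3(BJ)/def2-SVP in the gas phase.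

Now the level of theory. Keeping the structures of the saddle point and of the minima on both sides as B3LYP-D3(BJ)/def2-SVP gave them, the barrier in electronic energy above the separated molecules in the gas phase is 15.3 kcal/mol at B3LYP-D3(BJ)/def2-SVP, 18.4 kcal/mol at B3LYP-D3(BJ)/def2-TZVP, 19.0 kcal/mol at M06-2X/6-311+G(d,p), 21.2 kcal/mol at ωB97X-D/6-311+G(d,p) and 20.9 kcal/mol at ωB97M-V/def2-TZVP. Read as shifts, going from B3LYP-D3(BJ)/def2-SVP to B3LYP-D3(BJ)/def2-TZVP//B3LYP-D3(BJ)/def2-SVP, in electronic energy in the gas phase, raises the barrier, counted from the separated molecules, by 3.1 kcal/mol. Likewise, going from B3LYP-D3(BJ)/def2-SVP to M06-2X/6-311+G(d,p)//B3LYP-D3(BJ)/def2-SVP, in electronic energy in the gas phase, raises the barrier, counted from the separated molecules, by 3.7 kcal/mol. And going from B3LYP-D3(BJ)/def2-SVP to ωB97X-D/6-311+G(d,p)//B3LYP-D3(BJ)/def2-SVP, in electronic energy in the gas phase, raises the barrier, counted from the separated molecules, by 5.9 kcal/mol.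

Where does the step lead? The calculation reports a reaction energy that comes to -53.7 kcal/mol in electronic energy between the minima at the two ends of the path at B3LYP-D3(BJ)/def2-SVP in the gas phase. The path closes on a reaction energy that comes to -56.6 kcal/mol in electronic energy between the minima at the two ends of the path at ωB97M-V/def2-TZVP//B3LYP-D3(BJ)/def2-SVP in the gas phase.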